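`[cH:3]1[cH:6][n:11][n:10][cH:4][n:5]1.C[C:2](C)=[CH:8]C=O>>C[C:2]1(C)[C@H:4]2[N:10]=[N:11][C@H:6]([CH:3]=[N:5]2)[C@@H:8]1C=O`

`[cH:3]1[cH:6][n:11][n:10][cH:4][n:5]1.CC(=O)O[CH:8]=[C:2](C)C>>CC(=O)O[C@H:8]1[C@H:6]2[CH:3]=[N:5][C@H:4]([N:10]=[N:11]2)[C:2]1(C)C`

The two reactions shown share their class: either one, taken from left to right as drawn, is a Diels-Alder reaction of an azine with an alkene or allene.

The formyl member and the acetoxy member start from the same six-membered ring, made of C3, C6, N11, N10, C4 and N5, with three nitrogens in it. Both bring to that ring an alkene with the double bond C8-C2, whose C2 end carries two methyl groups. So the left-hand side of each reaction is two separate molecules, and the right-hand side is one. That one molecule has two bonds that the left-hand side does not have: C6-C8 and C4-C2. No two atoms lose their connection, but C8-C2 drops to a single bond. In the old ring, C6-N11, N10-C4, C3-C6 and C4-N5 each drop to a single bond, while N11-N10 and C3-N5 each rise to a double bond. C4 and C6 are now joined by three two-atom bridges: C2 and C8, N10 and N11, N5 and C3.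

The one group that differs stands on C8: a formyl group, bonded through its carbon, in the formyl member, and an acetoxy group, bonded through its oxygen, in the acetoxy member. On the left-hand side C8 is an end of the double bond; on the right-hand side it is a ring carbon joined to C6 and C2. On both sides, the group sits directly on an atom whose bonds change.

Reactants and products keep their gas-phase structures, and the solvent model is applied to these in a single-point calculation; neither the kind of energy nor the level changes: each number is an electronic reaction energy at B3LYP-D3(BJ)/def2-SVP; for both members the reaction energy is taken between the separate, relaxed molecules of the two sides, right-hand side less left-hand side; lower means more negative or less positive, and a lower member is named only where the two differ by more than 1.0 kcal/mol.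

Taken in the gas phase, the reaction energy is -8.2 kcal/mol in the formyl member's case and -12.4 kcal/mol in the acetoxy member's: a difference of 4.2 kcal/mol, and the acetoxy member lies lower.

In a conductor-like polarizable continuum model of toluene, -7.4 kcal/mol is computed as the reaction energy of the formyl member, -11.4 kcal/mol as that of the acetoxy member; the difference comes to 4.0 kcal/mol, and the lower value belongs to the acetoxy member.

The acetoxy member's reaction energy less the formyl member's equals the energy of an exchange on paper, in which the acetoxy member's reaction runs forwards and the formyl member's backwards.

On going from the gas phase to the conductor-like model of toluene the reaction energy of the formyl member shifts by +0.8 kcal/mol, the one of the acetoxy member by +1.0 kcal/mol; with its sign, the difference is -4.2 kcal/mol before and -4.0 kcal/mol after the change, 0.2 kcal/mol apart.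

For 319 counted pairs from 277 reactions of the class, the median shift of a reaction energy is 0.9 kcal/mol in size, the median change of a difference 0.4 kcal/mol; eight in ten differences change by 0.7 kcal/mol or less; a lower member is named in the gas phase in 233 pairs; in the conductor-like model of toluene that member stays lower in 217, gives way in none, and the call is too close in 16; this pair is one of the pairs counted for the class.

Given a further pair from this class, the difference in the gas phase serves as the estimate in the conductor-like model of toluene, to within 0.7 kcal/mol eight times out of ten; of the 233 ranked pairs the ranking survives in 217; one reaction energy alone shifts by 0.9 kcal/mol in the median, at least double the 0.4 kcal/mol of a difference; what is measured is the change of medium, not the error of the continuum model.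

Held against that rule, this pair's difference changes by 0.2 kcal/mol, within the rule's 0.7 kcal/mol; in the gas phase as in the conductor-like model of toluene, the lower reaction energy belongs to the acetoxy member.

How often such an estimate holds was counted on some computed cases of the class; for further cases it may hold less often.

B3LYP-D3(BJ)/def2-SVP puts the gas-phase reaction energies too high: on the same geometries ωB97M-V/def2-TZVP gives -14.5 kcal/mol for the formyl member and -17.7 kcal/mol for the acetoxy member.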